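`c1ccc([CH2:8]/[CH:2]=[CH:6]\[CH:5]=[CH2:1])cc1>>c1ccc(/[CH:8]=[CH:2]/[CH:6]=[CH:5]\[CH3:1])cc1`

`FC(F)(F)[CH2:8]/[CH:2]=[CH:6]\[CH:5]=[CH2:1]>>FC(F)(F)/[CH:8]=[CH:2]/[CH:6]=[CH:5]\[CH3:1]`

The pair shown is made of two reactions of a single class: from left to right as drawn, a [1,5]-sigmatropic hydrogen shift each time.

The single change between the two members is the group on C8: a phenyl ring in the phenyl member, a trifluoromethyl group in the trifluoromethyl member. On the left-hand side of each reaction stands an open chain of five carbons, C8, C2, C6, C5 and C1. Its saturated end, C8, carries H8 and the group, and its other end, C1, is a methylene end. On the right-hand side stands an isomer of that molecule, with a methyl end at C1. The bond changes are the same for both members. H8-C1 forms and H8-C8 breaks. C8-C2 rises to a double bond and C6-C5 rises to a double bond, while C2-C6 drops to a single bond and C5-C1 drops to a single bond. The changed group sits directly on C8 on both sides, an atom whose bonds change. On the right-hand side C8 carries the group at one end of a double bond. C1, where H8 ends up, lies four bonds from C8.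

The four reaction energies are computed at B3LYP-D3(BJ)/def2-SVP for the gas phase; the same structures, optimised at B3LYP-D3(BJ)/def2-SVP, are used for both kinds of energy, and the harmonic frequencies come from that level; both reaction energies are defined alike: the difference between the reactant and the product, each at its lowest located minimum, with the left-hand side subtracted; lower means further towards the negative; at 1.0 kcal/mol or less apart, two reaction energies are too close to call; free energy is meant at 298.15 K, with each molecule as an ideal gas at 1 atm.

The reaction energies in electronic energy are -7.4 kcal/mol (the phenyl member) and -1.2 kcal/mol (the trifluoromethyl member): a difference of 6.2 kcal/mol, and the phenyl member lies lower.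

For the reaction energy in free energy the calculation returns -7.4 kcal/mol for the phenyl member and -1.3 kcal/mol for the trifluoromethyl member: a difference of 6.1 kcal/mol, and the phenyl member lies lower.

On paper, the trifluoromethyl member's reaction forwards and the phenyl member's backwards add up to an exchange, whose energy is the trifluoromethyl member's reaction energy less the phenyl member's.

Between electronic energy and free energy the shifts in reaction energy are 0.0 kcal/mol for the phenyl member, -0.1 kcal/mol for the trifluoromethyl member; the difference reads +6.2 kcal/mol in electronic energy and +6.1 kcal/mol in free energy and so changes by 0.1 kcal/mol.

In this class, where 146 pairs of 105 reactions are counted, this change of the kind of energy shifts a reaction energy by 0.4 kcal/mol and the difference within a pair by 0.4 kcal/mol, median sizes; in eight pairs out of ten the difference changes by at most 0.8 kcal/mol; ranking is possible in electronic energy for 81 pairs: in free energy the ranking comes out the same in 66, opposite in none, too close to call in 15; that count includes this pair.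

Looking ahead to the next pair of this class, no correction is applied: the difference in electronic energy is taken over in free energy, and eight times out of ten that misses by 0.8 kcal/mol or less; in 66 of the 81 ranked pairs the lower member stays the same; for a single reaction energy the median shift, 0.4 kcal/mol, is not above the 0.4 kcal/mol by which a difference changes; whether the harmonic treatment is right in itself, these counts do not say.

This pair: a change of 0.1 kcal/mol in the difference, within the 0.8 kcal/mol that covers eight pairs in ten; the phenyl member stays the lower member, in electronic energy and in free energy.

How often such an estimate holds was counted on some computed cases of the class; for further cases it may hold less often.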